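The bonds to make and to break can be read straight off the drawn reaction: `F[C:6](=[CH2:7])[CH:4]=[O:5].C1[CH:3]=[CH:9]1>>F[C:6]1=[CH:4][O:5][C@H:9]2C[C@H:3]2[CH2:7]1`. As drawn, from left to right, this step is a hetero-Diels-Alder reaction of a heterodiene with an alkene. Two new bonds have to be made, C7-C3 and O5-C9. No bond has to break outright; each of the other changes is a change of order. C7-C6 drops to a single bond, C4-O5 drops to a single bond, and C3-C9 drops to a single bond, while C6-C4 rises to a double bond.

The heterodiene is `F[C:6](=[CH2:7])[CH:4]=[O:5]`, an aldehyde. O5 is its oxygen, and C4 is the aldehyde carbon, which bears one hydrogen. C6 stands next to C4 and carries the fluorine. C7 is the methylene end, with two hydrogens. The alkene is `C1[CH:3]=[CH:9]1`, cyclopropene: a three-membered ring with its double bond between C3 and C9. Each of these two carbons bears one hydrogen. The third ring atom has no label; it is a methylene carbon, and none of its bonds is on the list of changes. The two ends of the heterodiene, C7 and O5, meet the two alkene carbons: C7 goes to C3, and O5 goes to C9. The carbon-fluorine bond stays untouched.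

At the saddle point the reacting atoms form a ring of six atoms, and the transition state is endo.

The product, `F[C:6]1=[CH:4][O:5][C@H:9]2C[C@H:3]2[CH2:7]1`, has a new six-membered ring containing O5, fused at C3-C9 to the three-membered ring, and the fluorine on C6 now stands on a double bond to C4.

The geometries come from B3LYP-D3(BJ)/def2-SVP; the barriers, electronic energies in the gas phase, count from the separated molecules. From M06-2X/def2-TZVP to ωB97M-V/def2-TZVP this step's barrier goes from 12.2 kcal/mol to 12.9 kcal/mol: by +0.7 kcal/mol. Among the 153 steps of its class computed alike the median move is +0.4 kcal/mol; between 0.0 kcal/mol and +0.8 kcal/mol lie eight of ten: this step lies inside that span. Between M06-2X/def2-TZVP and ωB97M-V/def2-TZVP the class's median move is small, +0.4 kcal/mol: on a next step of this class computed alike it is the allowance that counts: 0.4 kcal/mol around the barrier at M06-2X/def2-TZVP with the median added, as in eight of ten or more of these steps. For this step too the sum came within the allowance: 12.6 kcal/mol, 0.3 kcal/mol from its barrier at ωB97M-V/def2-TZVP; taken as it is, the barrier at M06-2X/def2-TZVP misses that at ωB97M-V/def2-TZVP by 0.7 kcal/mol; this step is itself among the 153 steps counted.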